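The step drawn as `C/[N+:3]([O-:4])=[CH:9]/C1CC1.N#CC[N:5]=[CH2:6]>>C[N:3]1[O:4][N:5](CC#N)[CH2:6][C@H:9]1C1CC1` has two bonds to make, C9-C6 and O4-N5, and none is drawn as breaking. C9-N3 drops to a single bond, and C6-N5 drops to a single bond. On the left, N3 carries the methyl group, O4 and a formal positive charge, O4 carries a formal negative charge, and C9 bears the cyclopropyl group and one hydrogen. In the other partner, N5 bears the cyanomethyl group and C6 is a methylene end. On the right, the product holds a five-membered ring with no formal charges left. Its atoms run N3, O4, N5, C6, C9 and back to N3.

As drawn, from left to right, this step is a 1,3-dipolar cycloaddition of a nitrone to an imine. This way round is one of two ways in which these two partners could add; calculation alone does not settle which way such partners take in an experiment.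

How high does the saddle point between the two sides stand? How much does that figure move when the level changes on unchanged geometries? The transition state in question has the exo shape, with the cyanomethyl group on N5, the partner imine's nitrogen, pointing away from N3, the dipole's middle atom.

Before any height can be quoted, the convention has to be fixed: the level is ωB97M-V/def2-TZVP//B3LYP-D3(BJ)/def2-SVP in the gas phase, the energies are given in electronic energy and a barrier is counted from the separated molecules, unless something else is named. For this exo saddle point the calculation finds a barrier that comes to 19.0 kcal/mol above the separated molecules, in electronic energy at ωB97M-V/def2-TZVP//B3LYP-D3(BJ)/def2-SVP in the gas phase. That is one figure among several for one and the same structure. The others come from keeping the geometries and exchanging the level. Side by side, on the geometries optimised at B3LYP-D3(BJ)/def2-SVP, the saddle point's and those of the minima on both sides, the barrier in electronic energy above the separated molecules in the gas phase comes to 12.5 kcal/mol at B3LYP-D3(BJ)/def2-SVP, 19.4 kcal/mol at B3LYP-D3(BJ)/def2-TZVP, 18.5 kcal/mol at M06-2X/6-311+G(d,p), 20.0 kcal/mol at ωB97X-D/def2-TZVP and 19.0 kcal/mol at ωB97M-V/def2-TZVP. Each of these can also be read as a shift against the level that produced the geometries. Taken one at a time, set against B3LYP-D3(BJ)/def2-SVP, B3LYP-D3(BJ)/def2-TZVP//B3LYP-D3(BJ)/def2-SVP raises the barrier, counted from the separated molecules, by 6.9 kcal/mol; both barriers are in electronic energy in the gas phase. Next, set against B3LYP-D3(BJ)/def2-SVP, M06-2X/6-311+G(d,p)//B3LYP-D3(BJ)/def2-SVP raises the barrier, counted from the separated molecules, by 6.0 kcal/mol; both barriers are in electronic energy in the gas phase. Then, set against B3LYP-D3(BJ)/def2-SVP, ωB97X-D/def2-TZVP//B3LYP-D3(BJ)/def2-SVP raises the barrier, counted from the separated molecules, by 7.5 kcal/mol; both barriers are in electronic energy in the gas phase.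

Where does the step lead? The step has a reaction energy of 7.8 kcal/mol between the minima at the two ends of the path, in electronic energy at ωB97M-V/def2-TZVP//B3LYP-D3(BJ)/def2-SVP in the gas phase. The same step shows a reaction energy of 14.3 kcal/mol between the minima at the two ends of the path, in electronic energy at B3LYP-D3(BJ)/def2-SVP in the gas phase.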